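Bonds to track in `C[C:4]#[N+:10][C-:7](C1OCCO1)[CH:1]=[C:3](C)[CH3:2]>>C/[CH:4]=[N:10]/[C:7](C1OCCO1)=[CH:1]\[C:3](C)=[CH2:2]`: H2-C4 forms and H2-C2 breaks. The hydrogen leaves C2, a methyl carbon on C3, and lands on C4, the nitrile carbon that carries a methyl group of its own. Between those two carbons the chain runs through C3, C1, C7 and N10, with the formal plus on N10 and the formal minus on C7, which also holds a five-membered ring with two oxygens. In the drawing the product carries no formal charges. C2-C3 rises to a double bond, C3-C1 drops to a single bond, C1-C7 rises to a double bond, and C4-N10 drops from a triple to a double bond.

The step drawn here, read from left to right, is a [1,6] shift of hydrogen from a methyl group, cis to the dipole on the far carbon of the vinyl group, to the nitrile carbon of a C-vinyl nitrile ylide, giving a 2-azatriene.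

The saddle point and the minima on both sides were optimised at B3LYP-D3(BJ)/def2-SVP in the gas phase; every other level here is a single point on those structures. Open questions for later me: how high is the barrier for moving H2 from C2 to C4 at that level, and how far does the number differ from level to level? What separates reactant and product in energy at each level? Convention for these notes: unless the sentence names something else, read every energy as electronic energy at B3LYP-D3(BJ)/def2-SVP in the gas phase and every barrier as measured from the reactant at its lowest located minimum.

Shifts go down on the page before the barriers. Begin with the level that shares the basis set.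

With B3LYP-D3(BJ)/def2-SVP as the reference, B3LYP/def2-SVP//B3LYP-D3(BJ)/def2-SVP moves the barrier, counted from the reactant at its lowest located minimum, by no more than 0.5 kcal/mol, in electronic energy in the gas phase: the two values count as about the same.

Next come two levels built on another functional, one basis set after the other.

With B3LYP-D3(BJ)/def2-SVP as the reference, M06-2X/6-311+G(d,p)//B3LYP-D3(BJ)/def2-SVP gives a barrier, counted from the reactant at its lowest located minimum, that is 3.0 kcal/mol higher, in electronic energy in the gas phase.

The second basis set for that functional is next.

With B3LYP-D3(BJ)/def2-SVP as the reference, M06-2X/def2-TZVP//B3LYP-D3(BJ)/def2-SVP gives a barrier, counted from the reactant at its lowest located minimum, that is 3.4 kcal/mol higher, in electronic energy in the gas phase.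

One further functional closes the round.

With B3LYP-D3(BJ)/def2-SVP as the reference, ωB97M-V/def2-TZVP//B3LYP-D3(BJ)/def2-SVP gives a barrier, counted from the reactant at its lowest located minimum, that is 2.5 kcal/mol higher, in electronic energy in the gas phase.

Now the barriers themselves. For H2 on its way from C2 to C4, keeping the structures of the saddle point and of the minima on both sides as B3LYP-D3(BJ)/def2-SVP gave them, the barrier in electronic energy above the reactant at its lowest located minimum in the gas phase is 13.6 kcal/mol at B3LYP-D3(BJ)/def2-SVP, 14.1 kcal/mol at B3LYP/def2-SVP, 16.6 kcal/mol at M06-2X/6-311+G(d,p), 17.0 kcal/mol at M06-2X/def2-TZVP and 16.1 kcal/mol at ωB97M-V/def2-TZVP.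

Now the two ends of the step, with the levels in the same order. The reactant carries two formal charges and the product none; how much energy separates them? The calculation arrives at a reaction energy that comes to -22.0 kcal/mol in electronic energy between the reactant and the product, each at its lowest located minimum at B3LYP-D3(BJ)/def2-SVP in the gas phase. Next in line stands a reaction energy that comes to -21.9 kcal/mol in electronic energy between the reactant and the product, each at its lowest located minimum at B3LYP/def2-SVP//B3LYP-D3(BJ)/def2-SVP in the gas phase. Then comes a reaction energy that comes to -24.6 kcal/mol in electronic energy between the reactant and the product, each at its lowest located minimum at M06-2X/6-311+G(d,p)//B3LYP-D3(BJ)/def2-SVP in the gas phase. After that stands a reaction energy that comes to -24.2 kcal/mol in electronic energy between the reactant and the product, each at its lowest located minimum at M06-2X/def2-TZVP//B3LYP-D3(BJ)/def2-SVP in the gas phase. The round ends with a reaction energy that comes to -25.1 kcal/mol in electronic energy between the reactant and the product, each at its lowest located minimum at ωB97M-V/def2-TZVP//B3LYP-D3(BJ)/def2-SVP in the gas phase.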